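Reading `C1CCC([C:8]2=[CH:3][CH:9]=[CH:6][CH2:5][S:1]2)C1>>C1CCC([C:8](=[S:1])/[CH:3]=[CH:9]\[CH:6]=[CH2:5])C1` from the left, a cyclopentyl group sits on C8, one of the two ring neighbours of S1, and C8 bears no hydrogen. The other neighbour of S1 is C5, a methylene carbon with two hydrogens. As drawn, from left to right, this step is a six-electron ring opening of a 2H-thiopyran, in which the bond from sulfur to the saturated ring carbon breaks, to an open-chain thiocarbonyl compound with a cis middle double bond. The six ring atoms of the reactant are S1, C8, C3, C9, C6 and C5; C3-C8 and C6-C9 are drawn double, and C3, C9 and C6 each carry one hydrogen. S1-C5 breaks, and S1 is then bound to C8 alone. S1-C8 rises to a double bond, and C8 is now the thiocarbonyl carbon. C3-C8 drops to a single bond, as does C6-C9. C9-C3 rises to a double bond, the cis one in the middle of the chain. C5-C6 rises to a double bond, and C5 is now the methylene end of the chain. Counted from the reactant at its lowest located minimum: electronic energies, gas phase, geometries from B3LYP-D3(BJ)/def2-SVP throughout. This step's barrier is 32.9 kcal/mol at M06-2X/def2-TZVP and 33.8 kcal/mol at ωB97M-V/def2-TZVP: it moves by +0.9 kcal/mol. In its class, 290 steps computed alike, the same change comes to +1.2 kcal/mol in the median and to between +0.8 kcal/mol and +1.4 kcal/mol in eight of ten: this step lies inside that span. What carries over to a next step computed alike is the barrier at M06-2X/def2-TZVP plus the class's median, with an allowance of 0.4 kcal/mol, as an estimate of the barrier at ωB97M-V/def2-TZVP: no fewer than eight of ten counted steps lay within the allowance. If nothing is added, this step's barrier at M06-2X/def2-TZVP is 0.9 kcal/mol off the one at ωB97M-V/def2-TZVP; after the median is added the sum, 34.1 kcal/mol, stands 0.3 kcal/mol away, within the allowance. This step is itself among the 290 steps counted.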